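Let us start with the bonds you have to make and break, and here is the reaction they belong to: `COC(=O)[C:1](C(C)=O)=[N+:5]=[N-:2].COC(=O)OC[C:3]#[CH:9]>>COC(=O)OC[C:3]1=[CH:9][N:2]=[N:5][C@@:1]1(C(C)=O)C(=O)OC`. The step drawn here, read from left to right, is a 1,3-dipolar cycloaddition of a diazo compound to an alkyne. Two bonds form, C1-C3 and N2-C9, and the drawing shows no bond breaking outright.

Now read the left-hand side with me. In the diazo compound, C1 carries an acetyl group and a methyl ester group, and it is double-bonded to N5, which is double-bonded in turn to N2. N5 bears the positive formal charge and N2 the negative one. In the alkyne, C3 and C9 share the triple bond. C9 is the terminal carbon with its hydrogen, and C3 carries a methylene group joined through oxygen to a methyl carbonate.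

Then the right-hand side. C1, C3, C9, N2 and N5 make up a five-membered ring, and C1 has four single bonds, keeping the acetyl and ester groups. C1-N5 drops to a single bond. C3-C9 stands as a double bond in the ring, where the alkyne has a triple bond. In the drawing, N5-N2 is a double bond on both sides.

You need two conventions for the walk along the path. Unless the sentence names something else, read every energy as electronic energy at B3LYP-D3(BJ)/def2-SVP in the gas phase and every barrier as measured from the complex of the two partners. Also, by bond order is meant the Wiberg bond order in the IAO basis.

Ready? Keep your eye on C1-C3 and N2-C9 as we go. In the calculation, once 25% of the stretch of the path in which the bonds change lies behind, the electronic energy at B3LYP-D3(BJ)/def2-SVP in the gas phase has come to 20.8 kcal/mol above the complex of the two partners; C1-C3 measures 2.40 Å (bond order 0.16), N2-C9 measures 2.24 Å (0.21).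

With C1-C3 and N2-C9 in view, where does the transition state lie? The transition state lies at 37% of the stretch of the path in which the bonds change.

How high is the barrier at that point? The calculation gives a barrier of 22.6 kcal/mol in electronic energy above the complex of the two partners at B3LYP-D3(BJ)/def2-SVP in the gas phase. Beside it stands a barrier of 26.1 kcal/mol in electronic energy above the complex of the two partners at ωB97M-V/def2-TZVP//B3LYP-D3(BJ)/def2-SVP in the gas phase.

How far have the forming bonds C1-C3 and N2-C9 come there? At the transition state the two forming bonds stand, on average, at 30% of their change in bond order; under 40% counts as early and over 60% as late, so it is early; the per cent of the stretch measures something else, the place on the way. The path has a single stage.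

Now look again at C1-C3 and N2-C9. For the computed path, once 74% of the stretch of the path in which the bonds change lies behind, the electronic energy at B3LYP-D3(BJ)/def2-SVP in the gas phase has come to 1.5 kcal/mol above the complex of the two partners; C1-C3 measures 1.87 Å (bond order 0.73), N2-C9 measures 1.74 Å (0.83).

The path goes on beyond the point at 74% of that stretch: the energy there is still 38.8 kcal/mol above the minimum at the product end of the path. The whole step comes to a reaction energy of -37.3 kcal/mol in electronic energy between the minima at the two ends of the path at B3LYP-D3(BJ)/def2-SVP in the gas phase.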